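`C[C@H:3]1[N:2]=[N:8][CH2:6][CH:1]=[C:9]1F>>C/[CH:3]=[C:9](/F)[CH:1]=[CH2:6].[N:2]#[N:8]`

`C[C@@H:3]1[N:2]=[N:8][CH2:6][CH:1]=[C:9]1Br>>C/[CH:3]=[C:9](/Br)[CH:1]=[CH2:6].[N:2]#[N:8]`

Taken from left to right as drawn, the one reaction is a retro-Diels-Alder loss of dinitrogen from a 3,6-dihydropyridazine to a diene and so is the other.

The fluoro member and the bromo member both have a single six-membered ring on the left-hand side and two molecules on the right-hand side, dinitrogen and an open-chain diene. The ring on the left-hand side runs through C3, N2, N8, C6, C1 and C9 and closes back on C3. In both reactions C3-N2 and C6-N8 break, so the ring opens. N8-N2 rises to a triple bond, C3-C9 and C1-C6 each rise to a double bond, and C9-C1 drops to a single bond. The one group that is changed is the halogen on C9: fluorine in the fluoro member, bromine in the bromo member. On the left-hand side, C9 is next to C3 and is separated from C6 by C1. On the right-hand side, the halogen is on an inner carbon of the diene, which has its double bond to C3 and its single bond to C1.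

Reaction energies are ranked with their signs, the more negative being the lower, and not ranked at 1.0 kcal/mol or less apart; either member's reaction energy is a difference between the separate, relaxed molecules of the two sides: right-hand side less left-hand side; the same structures, those optimised in the gas phase, are used in both media; only the medium changes; the reaction energies stay electronic and at B3LYP-D3(BJ)/def2-SVP.

In the gas phase, -33.8 kcal/mol is computed as the reaction energy of the fluoro member, -31.2 kcal/mol as that of the bromo member; the difference comes to 2.6 kcal/mol, and the lower value belongs to the fluoro member.

The reaction energies in a conductor-like polarizable continuum model of toluene are -32.1 kcal/mol (the fluoro member) and -29.7 kcal/mol (the bromo member); the difference comes to 2.4 kcal/mol, and the lower value belongs to the fluoro member.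

The difference, the bromo member's reaction energy less the fluoro member's, is itself a reaction energy: that of a formal exchange, the bromo member's reaction run forwards and the fluoro member's run backwards.

The fluoro member's reaction energy shifts by +1.7 kcal/mol between the gas phase and the conductor-like model of toluene; the bromo member's shifts by +1.5 kcal/mol; that takes the difference from +2.6 kcal/mol to +2.4 kcal/mol: a change of 0.2 kcal/mol.

The count for this class covers 315 pairs built from 253 reactions: by size, reaction energies shift by 1.7 kcal/mol in the median and differences change by 0.2 kcal/mol; eight in ten differences change by no more than 0.4 kcal/mol; a lower member is named in the gas phase in 240 pairs; in the conductor-like model of toluene that member stays lower in 233, gives way in none, and the call is too close in 7; that count includes this pair.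

If a further pair from the class is to be judged, no correction is applied: the difference in the gas phase is taken over in the conductor-like model of toluene, and eight times out of ten that misses by 0.4 kcal/mol or less; of the 240 ranked pairs the ranking survives in 233; for a single reaction energy the median shift is 1.7 kcal/mol, two times the difference's 0.2 kcal/mol or more; agreement between the two settings is counted; the accuracy of the continuum model is a separate matter.

Carried over unchanged, this pair's difference would be off by 0.2 kcal/mol, within the 0.4 kcal/mol allowed; the ranking is the same both times: the fluoro member lies lower in the gas phase and in the conductor-like model of toluene.

How often such an estimate holds was counted on some computed cases of the class; for further cases it may hold less often.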